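Question: how high is the barrier for opening the ring of `O=Cc1ncco1` to `O=CC#[N+]C=C[O-]`, and what does the transition state look like?

The forecaster could see the two structures, the list of bonds that change, the method and the medium. It could see no number of the calculation. The labelled reaction is `O=C[c:1]1[n:7][cH:8][cH:3][o:4]1>>O=C[C:1]#[N+:7][CH:8]=[CH:3][O-:4]`. The reactant is a ring of five atoms that carries a formyl group on C1. In the step C1-O4 breaks, and no new bond is drawn. The product is an open chain with a formal positive charge on N7 and a formal negative charge on O4, and C1 and N7 are drawn with a triple bond.

The forecaster reasoned that opening the ring would cost the delocalization of the heterocycle as well as a strong carbon-oxygen bond. It reasoned that a charge-separated product without a surrounding medium to stabilize it should lie high above the reactant. The forecaster thought that the formyl group and the conjugated vinyl fragment would offset this only in part. The forecaster concluded that the transition state should look like the open chain, with the breaking bond already stretched beyond a normal single bond. For the barrier it expected a value typical of thermal ring openings of such heterocycles to dipoles.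

Now the calculation, geometry before energy. According to it, the path runs in one stage. The breaking bond starts with C1-O4 measuring 1.36 Å at the reactant end of the path, and the saddle point shows C1-O4 measuring 2.54 Å at the transition state. On how the electrons are counted, the charges are IAO charges and the bond orders are of Wiberg's kind, in the IAO basis, at B3LYP-D3(BJ)/def2-SVP. The calculation gives a bond order of 0.17 for C1-O4 at the transition state, and C1-O4 stands at 89% of its change in bond order. The neighbours in the ring show a bond order of 2.13 for C1-N7, a bond order of 1.16 for C8-C3 and a bond order of 1.74 for C3-O4. The charge on the departing oxygen goes from -0.21 e on O4 at the reactant end of the path to -0.40 e on O4 at the transition state.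

For the energies, what follows is electronic energy at ωB97M-V/def2-TZVP on geometries from B3LYP-D3(BJ)/def2-SVP in the gas phase wherever nothing else is named, with each barrier counted from the minimum at the reactant end of the path. The calculation gives a barrier of 53.6 kcal/mol in electronic energy above the minimum at the reactant end of the path at ωB97M-V/def2-TZVP//B3LYP-D3(BJ)/def2-SVP in the gas phase. For the whole step it gives a reaction energy of 51.1 kcal/mol in electronic energy between the minima at the two ends of the path at ωB97M-V/def2-TZVP//B3LYP-D3(BJ)/def2-SVP in the gas phase.

The verdicts follow, guess by guess. On the place of the saddle point along the path: the blind forecast that the transition state would be late holds: this is a late transition state. On the breaking bond: the blind forecast of 2.05 Å for C1-O4 at the transition state came out 0.49 Å too short. On the height of the climb: the blind forecast of 47.0 kcal/mol for the barrier in electronic energy above the minimum at the reactant end of the path at ωB97M-V/def2-TZVP//B3LYP-D3(BJ)/def2-SVP in the gas phase came out 6.6 kcal/mol too low.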